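`CC(C)/[CH:4]=[S+:3]/[O-:2].C[C:7](C1CC1)=[CH2:9]>>CC(C)[C@@H:4]1[S:3][O:2][C@:7](C)(C2CC2)[CH2:9]1`

`CC(C)/[CH:4]=[S+:3]/[O-:2].CCO[C:7](C)=[CH2:9]>>CCO[C@@:7]1(C)[O:2][S:3][C@@H:4](C(C)C)[CH2:9]1`

The two reactions drawn here belong to one class: read from left to right, each is a 1,3-dipolar cycloaddition of a sulfine (a thiocarbonyl oxide) to an alkene.

The single change between the two structures is the group on C7: the cyclopropyl member carries a cyclopropyl ring there, joined through a ring carbon, and the ethoxy member carries an ethoxy group, joined through its oxygen. The sulfine is the same in both reactions: C4 bears an isopropyl group and one hydrogen and is double-bonded to S3, and S3 carries O2, with a formal positive charge on S3 and a formal negative charge on O2. Each alkene has a methylene end, C9, double-bonded to C7, and C7 also bears a methyl group beside the group that varies. In both reactions two bonds form, C4-C9 and O2-C7, and no bond breaks as drawn. C4-S3 drops to a single bond, and so does C9-C7. The varied group stands directly on C7, an atom that gains a bond. Each product is a neutral five-membered ring running through C4, S3, O2, C7 and C9; C4 bears the isopropyl group, and C7 bears O2, the methyl group and the varied group.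

Which barrier is the lower is said only for gaps over 1.0 kcal/mol; one set of geometries, from the gas phase, serves both media; every barrier below is an electronic energy at B3LYP-D3(BJ)/def2-SVP; the two barriers have one kind of zero: the separated molecules. The cyclopropyl member comes to a barrier of 5.4 kcal/mol in the gas phase, the ethoxy member to one of 3.1 kcal/mol; the ethoxy member's is the lower by 2.3 kcal/mol. In a conductor-like polarizable continuum model of toluene the calculation gives 6.2 kcal/mol for the cyclopropyl member and 3.8 kcal/mol for the ethoxy member: the two lie 2.4 kcal/mol apart, and the ethoxy member has the lower barrier. With the change of medium the cyclopropyl member's barrier moves by +0.8 kcal/mol and the ethoxy member's by +0.7 kcal/mol; the ethoxy member's barrier less the cyclopropyl member's makes a gap of -2.3 kcal/mol before the change and of -2.4 kcal/mol after, a move of 0.1 kcal/mol. With 436 pairs of 356 reactions of this class counted, barriers move by 1.2 kcal/mol in the median, gaps by 0.3 kcal/mol, each taken without its sign; in eight of ten pairs the gap moves by 0.6 kcal/mol at most; counted over the 297 pairs whose gap is called in the gas phase: the same order in the conductor-like model of toluene in 272, the other order in none, too close to call in 25; this pair is among those counted. Where a further pair of the class comes in, carry the gap over from the gas phase to the conductor-like model of toluene unchanged and allow 0.6 kcal/mol, which covers eight cases of ten; a single barrier is another matter: its median move, 1.2 kcal/mol, is at least twice the gap's, 0.3 kcal/mol; the 0.6 kcal/mol comes from the spread of the gaps' moves and holds nothing of the error of the continuum model. For this pair the gap's move is 0.1 kcal/mol: within the 0.6 kcal/mol of eight in ten; the ethoxy member has the lower barrier in the gas phase and in the conductor-like model of toluene alike: the order holds.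

How often such an estimate holds was counted on some computed cases of the class; for further cases it may hold less often.

The def2-SVP basis is too small for the bonds of oxidised sulfur. Outside that comparison, on the same geometries, the more reliable ωB97M-V/def2-TZVP gives gas-phase barriers of 16.3 kcal/mol for the cyclopropyl member and 15.0 kcal/mol for the ethoxy member.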